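`C[C@@:6](N)([O:5]N)[CH2:9][CH2:7]N`

C6-C7 and C9-O5 have to be made and C9-C7 and C6-O5 broken in the step `C[C@@:6](N)([O:5]N)[CH2:9][CH2:7]N>>C[C@:6](N)([CH2:7]N)[CH2:9][O:5]N`: what is the barrier of this step, and what margin belongs to a further step of its class?

A carbon-carbon bond forms, a carbon-oxygen bond forms, a carbon-carbon bond breaks and a carbon-oxygen bond breaks: this step and the other members of its class, steps that start from one molecule, taken from two public data sets and computed anew, share this pattern of bonds. Membership goes by the changing bonds and by which of them share an atom, not by what else the molecule bears; the largest member has 10 non-hydrogen atoms.

The reactant is a single open chain, uncharged, with no ring as drawn. Its centre is C6, a carbon without hydrogen that bears four groups: a methyl group, an amino group, O5 and the methylene carbon C9. O5 is an oxygen with two bonds, one to C6 and one to the nitrogen of a further amino group. C9 is bonded to C6 and to C7, a second methylene carbon, and C7 carries an amino group of its own at the end of the chain. The reacting atoms are C6, O5, C9 and C7, and at the saddle point they form a ring of four atoms. The product is an isomer of the reactant, uncharged and with no ring as drawn. New in it are C6-C7 and C9-O5: C6 now bears the methyl group, the amino group and two methylene carbons, C7 with its amino group and C9 with O5 and the amino group on that oxygen.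

In this class one molecule passes through the saddle point; level, geometries and harmonic frequencies: B3LYP-D3(BJ)/def2-SVP, gas phase; both barriers count from the minimum at the reactant end of the path. A barrier with zero-point energy is the electronic barrier plus the change in the energy that vibrations retain at absolute zero. In electronic energy the barrier is 87.2 kcal/mol, with zero-point energy 82.6 kcal/mol: this step's correction comes to -4.6 kcal/mol. The class is counted over 92 steps: their median correction is -4.3 kcal/mol, and four in five of them fall between -5.2 kcal/mol and -3.1 kcal/mol; the step told here lies inside that range. A margin of 1.2 kcal/mol around the electronic barrier less 4.3 kcal/mol took in at least four in five of these steps: keep it for a further step. On this step the rule predicts 82.9 kcal/mol, the calculation finds 82.6 kcal/mol, 0.3 kcal/mol away, inside the margin.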